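The bonds to be made and broken are read from the labelled atoms of `C=[C:2]=[O:1].C[C:3](Cl)=[C:7]=O>>C=[C:2]1[O:1][C:7](=O)[C@:3]1(C)Cl`. The step drawn here, read from left to right, is a [2+2] cycloaddition of two ketenes to a 4-alkylidene beta-lactone (the diketene type). On the left stand the parent ketene `C=[C:2]=[O:1]`, with its methylene end on C2 and O1 doubly bonded to C2, and the ketene `C[C:3](Cl)=[C:7]=O`, whose C3 carries a methyl group and a chlorine atom and is doubly bonded to C7. The new bonds are C3-C2 and C7-O1. No atom leaves its partner: C3-C7 drops to a single bond, and C2-O1 drops to a single bond. The product `C=[C:2]1[O:1][C:7](=O)[C@:3]1(C)Cl` holds a four-membered lactone ring. C7 is its carbonyl carbon, bonded to O1 and C3. C2 carries the exocyclic methylene group. C3 is drawn with a defined configuration as the stereocentre of the ring. Each reaction energy is taken between the separate, relaxed molecules of the two sides; both levels are run on one set of geometries, from B3LYP-D3(BJ)/def2-SVP; the energies are electronic, in the gas phase. The reaction energy of this step is -30.7 kcal/mol at M06-2X/def2-TZVP, -32.7 kcal/mol at ωB97M-V/def2-TZVP: the reaction energy shifts by -2.0 kcal/mol. Among the 134 steps counted for this class, the shift has its median at -1.9 kcal/mol; -2.5 kcal/mol to -1.3 kcal/mol holds eight of ten; this step, one of those counted, lies inside that span. As to a further step of the class, take 1.9 kcal/mol off the value at M06-2X/def2-TZVP, and the result estimates its reaction energy at ωB97M-V/def2-TZVP, give or take 0.6 kcal/mol (how far the span above reaches from its median); the margin is on the shift between the two levels alone, not on how accurate either level is. This step by the rule: -30.7 kcal/mol less 1.9 kcal/mol comes to -32.6 kcal/mol; the value computed at ωB97M-V/def2-TZVP is -32.7 kcal/mol, a gap of 0.1 kcal/mol, inside the margin.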